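Bonds to make and break, reading `C1COC([C@@H:7]2O[CH2:4][CH:3]=[CH:9]2)O1>>C1COC([c:7]2o[cH:4][cH:3][cH:9]2)O1.[H][H]`: H7-H4 has to form, and H7-C7 and C4-H4 have to break. The step drawn here, read from left to right, is a loss of dihydrogen from a five-membered ring (a 1,4-elimination across the ring). The reactant is one molecule, a dihydrofuran with a dioxolane ring attached at C7. The five-membered ring of the dihydrofuran runs C7, ring oxygen, C4, C3, C9 and back to C7. Its one carbon-carbon double bond joins C3 and C9, and each of these two carbons carries one hydrogen. C7 has four partners: H7, the ring oxygen, C9 and the carbon of the dioxolane ring that lies between that ring's two oxygens. C7 is drawn as a stereocentre. C4 is a methylene carbon: it bears H4 and a second hydrogen, and it is bonded to the ring oxygen and to C3. The ring oxygen is therefore flanked by the two carbons that give up hydrogen, one carrying the dioxolane ring and the other carrying no substituent. H7 and H4 start on these two different carbons and leave as one molecule of dihydrogen, held by the new H7-H4 bond. In the same step, C7-C9 rises to a double bond, C3-C4 rises to a double bond, and C9-C3 drops to a single bond. Beside dihydrogen stands a furan with two carbon-carbon double bonds in its ring. C7 now bears the dioxolane ring and no hydrogen, so the stereocentre is gone, and C4 bears one hydrogen. The dioxolane ring keeps all its drawn bonds.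
Both barriers count from the reactant at its lowest located minimum, at B3LYP-D3(BJ)/def2-SVP in the gas phase, with geometries and harmonic frequencies of that level; in this class one molecule passes through the saddle point. The energy that vibrations keep at absolute zero, the zero-point energy, differs between starting point and saddle point: that difference is added. The barrier goes from 53.5 kcal/mol in electronic energy to 48.7 kcal/mol with zero-point energy: by -4.8 kcal/mol. In the 159 reactions counted for this class the median correction is -4.6 kcal/mol, four in five from -5.1 kcal/mol to -4.5 kcal/mol. A margin of 0.5 kcal/mol around the electronic barrier less 4.6 kcal/mol took in at least four in five of these reactions: keep it for a further reaction. 53.5 kcal/mol less 4.6 kcal/mol leaves 48.9 kcal/mol; computed: 48.7 kcal/mol; the gap, 0.2 kcal/mol, lies inside the margin.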